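`CCC[S:1][O:3][CH2:6][C:7]#[C:5]c1ccccc1`

C5-S1 has to be made and C6-O3 has to be broken: you read both off the reaction as drawn, `CCC[S:1][O:3][CH2:6][C:7]#[C:5]c1ccccc1>>CCC[S@:1](=[O:3])[C:5](c1ccccc1)=[C:7]=[CH2:6]`. As drawn, from left to right, this step is a [2,3]-sigmatropic rearrangement of a propargylic sulfenate to an allenyl sulfoxide. What are you looking at on the left? A propyl chain on S1, then S1 singly bonded to O3, and O3 joined to the methylene carbon C6. C6 carries C7, and C7 is tied by a triple bond to C5, which bears a phenyl ring. Where do the two ends of this chain meet? S1 and C5 are the atoms of the new bond, and at the saddle point S1, O3, C6, C7 and C5 form a ring of five atoms. What is new on the right, in `[CH2:6]=[C:7]=[C:5](c1ccccc1)[S@@:1](=[O:3])CCC`? S1 now bears C5 and a double bond to O3 beside its propyl chain, and it is drawn with a defined configuration. C5 bears S1 and the phenyl ring, with a double bond to C7. C7-C6 rises to a double bond, and C6 is now the methylene end of the allene.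

The geometries come from B3LYP-D3(BJ)/def2-SVP; the barriers, electronic energies in the gas phase, count from the reactant at its lowest located minimum. This step's barrier is 25.1 kcal/mol at B3LYP/def2-SVP and 22.2 kcal/mol at B3LYP-D3(BJ)/def2-SVP: it moves by -2.9 kcal/mol. Computed alike, 138 steps of its class show a median move of -2.6 kcal/mol; eight of ten of those steps lie between -3.9 kcal/mol and -0.5 kcal/mol: this step lies inside that span. For a next step computed alike, put the B3LYP-D3(BJ)/def2-SVP barrier at the B3LYP/def2-SVP barrier plus the class's median, allowance 2.1 kcal/mol: for eight of ten or more of the counted steps the allowance was enough. If nothing is added, this step's barrier at B3LYP/def2-SVP is 2.9 kcal/mol off the one at B3LYP-D3(BJ)/def2-SVP; the sum with the median, 22.5 kcal/mol, is 0.3 kcal/mol off, within the allowance. This step is one of the 138 steps counted.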